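`C[C:3](C)([NH2:2])[CH:4](N)[C:9]#N`

A: Start with the ring in which the bonds change: N2, C3, C4 and C9, four reacting atoms closed into a ring at the saddle point. The reactant is `C[C:3](C)([NH2:2])[CH:4](N)[C:9]#N`.
B: Read it off for me. Which groups sit on which atom?
A: C3 carries two methyl groups and the amino nitrogen N2. Its neighbour C4 carries a second amino group, one hydrogen and the cyano carbon C9.
B: And the products?
A: They are `C[C:3](C)=[CH:4]N` and `N#[C:9][NH2:2]`. N2 ends up on the cyano carbon, so N2-C9 forms. C3-N2 breaks and C4-C9 breaks. C3-C4 rises to a double bond.
B: So one bond forms, two break, and the molecule splits into two fragments in the same step. The amino group on C4 stays where it is?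
A: Yes, it is still on C4 in the product, and the nitrile nitrogen stays on C9.
B: Then the questions. How high is the saddle point above the reactant minimum? What does the step cost between its two end minima? And how does the barrier differ when other levels are applied to the same optimised structures?
A: A convention before any energy: what follows is electronic energy at B3LYP-D3(BJ)/def2-SVP in the gas phase wherever nothing else is named, with each barrier counted from the minimum at the reactant end of the path.
B: Begin with the level that found the geometries.
A: For the climb the calculation finds a barrier in electronic energy above the minimum at the reactant end of the path at B3LYP-D3(BJ)/def2-SVP in the gas phase that comes to 67.7 kcal/mol. Between the end points stands a reaction energy of 10.0 kcal/mol in electronic energy between the minima at the two ends of the path at B3LYP-D3(BJ)/def2-SVP in the gas phase.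
B: Now the same name without the dispersion term.
A: That single point yields a barrier in electronic energy above the minimum at the reactant end of the path at B3LYP/def2-SVP//B3LYP-D3(BJ)/def2-SVP in the gas phase that comes to 67.5 kcal/mol. Against the geometry's own level, in electronic energy in the gas phase, the change from B3LYP-D3(BJ)/def2-SVP to B3LYP/def2-SVP//B3LYP-D3(BJ)/def2-SVP moves the barrier, counted from the minimum at the reactant end of the path, by 0.2 kcal/mol, which counts as about the same.
B: Its reaction energy?
A: It comes with a reaction energy of 8.2 kcal/mol in electronic energy between the minima at the two ends of the path at B3LYP/def2-SVP//B3LYP-D3(BJ)/def2-SVP in the gas phase.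
B: Two levels remain, both with the other basis set.
A: One of them has a barrier in electronic energy above the minimum at the reactant end of the path at M06-2X/def2-TZVP//B3LYP-D3(BJ)/def2-SVP in the gas phase that comes to 77.4 kcal/mol, alongside a reaction energy of 14.4 kcal/mol in electronic energy between the minima at the two ends of the path at M06-2X/def2-TZVP//B3LYP-D3(BJ)/def2-SVP in the gas phase.
B: And the shift?
A: Here in electronic energy in the gas phase, the change from B3LYP-D3(BJ)/def2-SVP to M06-2X/def2-TZVP//B3LYP-D3(BJ)/def2-SVP raises the barrier, counted from the minimum at the reactant end of the path, by 9.7 kcal/mol.
B: The remaining level, then.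
A: Its single points return a barrier in electronic energy above the minimum at the reactant end of the path at ωB97M-V/def2-TZVP//B3LYP-D3(BJ)/def2-SVP in the gas phase that comes to 75.8 kcal/mol, paired with a reaction energy of 15.8 kcal/mol in electronic energy between the minima at the two ends of the path at ωB97M-V/def2-TZVP//B3LYP-D3(BJ)/def2-SVP in the gas phase.
B: Set against the geometry's own level?
A: For this saddle point, in electronic energy in the gas phase, the change from B3LYP-D3(BJ)/def2-SVP to ωB97M-V/def2-TZVP//B3LYP-D3(BJ)/def2-SVP raises the barrier, counted from the minimum at the reactant end of the path, by 8.1 kcal/mol.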